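How high is the barrier for `Clc1ccccc1[N:5]=[N+:3]=[N-:1].c1cc([C:9]#[CH:2])co1>>Clc1ccccc1-[n:5]1[n:3][n:1][cH:2][c:9]1-c1ccoc1`, and what does its transition state look like?

The forecaster thought at once that neither molecule was strongly activated. Let us see what it had in front of it. As drawn, from left to right, this step is a 1,3-dipolar cycloaddition of an azide to an alkyne. Partner A is `[N-:1]=[N+:3]=[N:5]c1ccccc1Cl`, which bears N1, N3 and N5, and partner B is `[CH:2]#[C:9]c1ccoc1`, which bears C2 and C9. Take a moment with the drawing before any number. N5 carries the benzene ring, with the chlorine on the neighbouring ring carbon. C9 carries the furan ring, and C2 is the terminal alkyne carbon with its hydrogen. The new bonds are N5-C9 and N1-C2. The product is drawn with a five-membered ring of three nitrogens and two carbons, and the two outer rings sit on neighbouring atoms of it.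

Now follow the reasoning from there. The forecaster judged the ortho-chloro aryl group to be weakly electron-withdrawing and the furan to be mildly electron-rich. The forecaster reasoned that neither group would make the frontier-orbital gap small. Placing N5 next to C9 should bring the two outer rings into contact. The forecaster concluded that this contact would raise the barrier slightly against the other orientation and push N5-C9 outward.

The forecaster mistook N1 for the more nucleophilic end of the azide, which is in fact the substituted nitrogen, N5. C2 was thought to be the more accessible alkyne carbon. The forecaster inferred that N1-C2 would be the shorter forming bond and N5-C9 the longer one. The forecaster pictured the azide as only partly bent. The forecaster concluded that the transition state would be central.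

Hold on to those expectations while we open the calculation, one item at a time. Your question began with the barrier, and we begin there too. For the conventions, here the level is ωB97M-V/def2-TZVP//B3LYP-D3(BJ)/def2-SVP in the gas phase, energies are told in electronic energy and a barrier is measured from the complex of the two partners, save where something else is named. One set of structures, the saddle point and the minima on both sides as optimised at B3LYP-D3(BJ)/def2-SVP, gives a barrier in electronic energy above the complex of the two partners in the gas phase of 20.5 kcal/mol at B3LYP-D3(BJ)/def2-SVP, 23.9 kcal/mol at M06-2X/6-31G(d), 24.8 kcal/mol at ωB97X-D/6-311+G(d,p), 24.4 kcal/mol at ωB97X-D/def2-SVP and 24.4 kcal/mol at ωB97M-V/def2-TZVP. The blind forecast of 26.5 kcal/mol for the barrier in electronic energy above the complex of the two partners at ωB97M-V/def2-TZVP//B3LYP-D3(BJ)/def2-SVP in the gas phase was 2.1 kcal/mol too high.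

Then comes the price of reaching that point. The electronic distortion energy of partner A at B3LYP-D3(BJ)/def2-SVP in the gas phase, 19.1 kcal/mol, is larger than that of partner B, 7.8 kcal/mol. Beside those two costs stands an electronic interaction energy of -15.3 kcal/mol between the two distorted partners at the transition state at B3LYP-D3(BJ)/def2-SVP in the gas phase. Past the saddle point comes a -66.3 kcal/mol reaction energy at ωB97M-V/def2-TZVP//B3LYP-D3(BJ)/def2-SVP in the gas phase, in electronic energy, between the minima at the two ends of the path.

Next, the geometry of that saddle point. Along the path the bonds change in one stage. The saddle point has a single imaginary frequency of 421i cm-1. In that mode, N5-C9 makes up 30% of the stretching of the two forming bonds in the imaginary mode, and N1-C2 makes up 70% of the stretching of the two forming bonds in the imaginary mode.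

Take the distances one bond at a time. The optimised structure has N5-C9 measuring 2.31 Å at the transition state. The forecast of 2.32 Å for N5-C9 was 0.01 Å too long, which counts as a hit. The other forming bond comes in with N1-C2 measuring 2.05 Å. The forecast of 2.17 Å for N1-C2 was 0.12 Å too long, which counts as a hit. For scale, the product has N5-C9 measuring 1.37 Å at the product end of the path and N1-C2 measuring 1.36 Å.

One more yardstick helps with your second question. The bond orders are of Wiberg's kind, in the IAO basis and the charges are IAO charges, at B3LYP-D3(BJ)/def2-SVP. At the saddle point the two new links show an N5-C9 bond order of 0.21 at the transition state and an N1-C2 bond order of 0.37. The bonds that were there from the start show an N3-N1 bond order of 2.10 and a C9-C2 bond order of 2.47. On a common scale, N5-C9 has covered 17% of the way to its product bond order, and N1-C2 has covered 27% of the way to its product bond order. On average the two forming bonds stand at 22% of their change in bond order. On the look of the saddle point, the blind forecast that the transition state would be central does not hold: the saddle point is early.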